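The forecaster could see the drawn structures, the bonds that change, the level and the medium, and it could see no number from the calculation. The reaction before it was this one: `COC(=O)[N:8]=[N+:7]=[N-:9].CO[C:3]#[C:6]C>>COC(=O)[n:8]1[n:7][n:9][c:3](OC)[c:6]1C`. As drawn, from left to right, this step is a 1,3-dipolar cycloaddition of an azide to an alkyne. Partner A is `COC(=O)[N:8]=[N+:7]=[N-:9]`, which bears N7, N8 and N9, and partner B is `C[C:6]#[C:3]OC`, which bears C3 and C6.

What can be read off the drawing? The ester group stands on N8, the methoxy group on C3 and a methyl group on C6, while N7 and N9 bear no substituent. As drawn, N7 carries a positive formal charge and N9 a negative one, and both charges are gone in the product. N8-C6 and N9-C3 are the two bonds that form. The product is a ring of five atoms, and each of the three groups stays where it was.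

What would the groups do to the climb? The forecaster reasoned that the ester group on N8 would pull electron density out of the azide and lower its empty orbital. It reasoned that the lone pair of the methoxy group would push density into the triple bond and gather the filled orbital on C6. The forecaster judged the alkyne to be electron-rich and the azide electron-poor. It expected that pairing to bring the barrier below that of an azide and an alkyne without such groups, and the forecaster inferred its figure for the barrier from that pairing.

What would the transition state look like? The forecaster thought that C6 would be the nucleophilic end of the alkyne and, mistakenly, that N8 would be the nitrogen with the acceptor character enhanced by the ester, though the electrophilic end of an azide is the terminal nitrogen, here N9. It expected N8-C6 to be the shorter contact at the transition state and N9-C3 the longer one. The forecaster reasoned that a strongly exothermic ring closure would leave both forming bonds still long. It concluded that the transition state would be central.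

Does the path pause anywhere on the way to the ring? The path runs in one stage.

How much energy does the step give off, and how high is the climb to reach it? Energies are given in electronic energy at ωB97M-V/def2-TZVP//B3LYP-D3(BJ)/def2-SVP in the gas phase and a barrier is counted from the separated molecules, unless something else is named. For the whole step the calculation finds a -75.4 kcal/mol reaction energy at ωB97M-V/def2-TZVP//B3LYP-D3(BJ)/def2-SVP in the gas phase, in electronic energy, between the separate, relaxed molecules of the two sides. With the saddle point and the minima on both sides kept as optimised at B3LYP-D3(BJ)/def2-SVP, the barrier in electronic energy above the separated molecules in the gas phase comes to 16.3 kcal/mol at B3LYP-D3(BJ)/def2-SVP, 24.2 kcal/mol at M06-2X/6-311+G(d,p), 21.9 kcal/mol at M06-2X/6-31G(d), 27.0 kcal/mol at M06-2X/def2-TZVP and 23.9 kcal/mol at ωB97M-V/def2-TZVP. The blind forecast of 18.0 kcal/mol for the barrier in electronic energy above the separated molecules at ωB97M-V/def2-TZVP//B3LYP-D3(BJ)/def2-SVP in the gas phase proved 5.9 kcal/mol too low.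

Does a continuum medium change the climb? The barrier, counted from the separated molecules, rises by 2.5 kcal/mol on the way from the gas phase into a conductor-like polarizable continuum model of acetonitrile, at B3LYP-D3(BJ)/def2-SVP, in electronic energy. The barrier, counted from the separated molecules, rises by 1.4 kcal/mol on the way from the gas phase into the SMD (solvation model based on density) continuum model of acetonitrile, at B3LYP-D3(BJ)/def2-SVP, in electronic energy. The barrier, counted from the separated molecules, rises by 1.5 kcal/mol on the way from the gas phase into a conductor-like polarizable continuum model of toluene, at B3LYP-D3(BJ)/def2-SVP, in electronic energy. The barrier, counted from the separated molecules, moves by 0.1 kcal/mol on the way from the gas phase into the SMD (solvation model based on density) continuum model of toluene, at B3LYP-D3(BJ)/def2-SVP, in electronic energy: the two values count as about the same.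

What does reaching the saddle point cost each partner? The electronic distortion energy of partner B at B3LYP-D3(BJ)/def2-SVP in the gas phase, 11.2 kcal/mol, is smaller than that of partner A, 22.2 kcal/mol. Against that cost stands an electronic interaction energy of -17.2 kcal/mol between the two distorted partners at the transition state at B3LYP-D3(BJ)/def2-SVP in the gas phase.

Which pairing of filled and empty orbitals has the narrower gap? The calculation places the HOMO of partner B at -6.2 eV at B3LYP-D3(BJ)/def2-SVP and the LUMO of partner A at -1.5 eV at B3LYP-D3(BJ)/def2-SVP. The gap from the HOMO of partner A to the LUMO of partner B at B3LYP-D3(BJ)/def2-SVP, 9.7 eV, is larger than the gap from the HOMO of partner B to the LUMO of partner A at B3LYP-D3(BJ)/def2-SVP, 4.6 eV.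

How long are the forming bonds at the saddle point? The optimised structure has an N8-C6 distance of 2.30 Å at the transition state. The forecast of 2.12 Å for N8-C6 proved 0.18 Å too short. The other forming bond shows an N9-C3 distance of 2.17 Å. The forecast of 2.38 Å for N9-C3 proved 0.21 Å too long. The closed ring has an N8-C6 distance of 1.38 Å at the product end of the path and an N9-C3 distance of 1.36 Å.

How far has the bonding changed by then? By bond order is meant the Wiberg bond order in the IAO basis, at B3LYP-D3(BJ)/def2-SVP. The forming bonds show an N8-C6 bond order of 0.22 at the transition state and an N9-C3 bond order of 0.29. Within the partners the calculation has an N7-N9 bond order of 2.15 and a C6-C3 bond order of 2.36. N8-C6 stands at 19% of its change in bond order, and N9-C3 stands at 23% of its change in bond order. On average the two forming bonds stand at 21% of their change in bond order. The pair of forming bonds shows a synchronicity of 0.91 at the transition state. The blind forecast that the transition state would be central does not hold: the saddle point is early.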